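Start with the ring of five reacting atoms at the saddle point of this step, `CC(C)/[CH:1]=[S+:5]/[O-:7].O=C[CH:4]=[CH2:2]>>CC(C)[C@H:1]1[S:5][O:7][CH2:2][C@@H:4]1C=O`: C1, S5 and O7 come from `CC(C)/C=[S+]/[O-]`, and C4 and C2 come from `C=CC=O`. This saddle point has the exo shape, with the aldehyde carbonyl group s-trans to the reacting C4-C2 double bond. As drawn, from left to right, this step is a 1,3-dipolar cycloaddition of a sulfine (a thiocarbonyl oxide) to an alkene.

Read the two sides and you can see what has to change. Which bonds are new? C1-C4 and O7-C2 are the new bonds. What about the bonds already there? C1-S5 drops to a single bond, and so does C4-C2. The formal charges on S5 and O7 are gone on the right-hand side. The product is a five-membered ring with S5 bonded to O7, the isopropyl group on C1 and the aldehyde group on C4.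

Where does the saddle point come from? Its geometry, and those of the minima on both sides, were optimised at B3LYP-D3(BJ)/def2-SVP. Every other level you meet in this case is a single point on those geometries. Two questions are open. What does going to each of those levels do to the barrier? And how high is the barrier at each of them?

Let us fix the convention: energies are given in electronic energy at B3LYP-D3(BJ)/def2-SVP in the gas phase, unless something else is named, and a barrier is counted from the separated molecules.

Take the shifts level by level, one functional after another, and then one basis set after another. Set against B3LYP-D3(BJ)/def2-SVP, M06-2X/6-31G(d)//B3LYP-D3(BJ)/def2-SVP raises the barrier, counted from the separated molecules, by 3.0 kcal/mol, both in electronic energy in the gas phase. With the next functional, set against B3LYP-D3(BJ)/def2-SVP, ωB97M-V/def2-TZVP//B3LYP-D3(BJ)/def2-SVP raises the barrier, counted from the separated molecules, by 11.9 kcal/mol, both in electronic energy in the gas phase. Now you turn to the third level: set against B3LYP-D3(BJ)/def2-SVP, ωB97X-D/6-311+G(d,p)//B3LYP-D3(BJ)/def2-SVP raises the barrier, counted from the separated molecules, by 8.5 kcal/mol, both in electronic energy in the gas phase. For the last of the four, set against B3LYP-D3(BJ)/def2-SVP, ωB97X-D/def2-TZVP//B3LYP-D3(BJ)/def2-SVP raises the barrier, counted from the separated molecules, by 14.6 kcal/mol, both in electronic energy in the gas phase.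

And the barriers themselves, in the same order of levels? On the geometries optimised at B3LYP-D3(BJ)/def2-SVP, the saddle point's and those of the minima on both sides, the barrier in electronic energy above the separated molecules in the gas phase comes to 4.2 kcal/mol at B3LYP-D3(BJ)/def2-SVP, 7.2 kcal/mol at M06-2X/6-31G(d), 16.1 kcal/mol at ωB97M-V/def2-TZVP, 12.7 kcal/mol at ωB97X-D/6-311+G(d,p) and 18.8 kcal/mol at ωB97X-D/def2-TZVP.

Now the two ends of the step. How does the product side stand against the separated reactants at each level? Begin with the level of the geometry, which gives a -40.5 kcal/mol reaction energy in electronic energy between the separate, relaxed molecules of the two sides at B3LYP-D3(BJ)/def2-SVP in the gas phase. Then comes a -49.1 kcal/mol reaction energy in electronic energy between the separate, relaxed molecules of the two sides at M06-2X/6-31G(d)//B3LYP-D3(BJ)/def2-SVP in the gas phase. After it you have a -32.5 kcal/mol reaction energy in electronic energy between the separate, relaxed molecules of the two sides at ωB97M-V/def2-TZVP//B3LYP-D3(BJ)/def2-SVP in the gas phase. Next stands a -39.2 kcal/mol reaction energy in electronic energy between the separate, relaxed molecules of the two sides at ωB97X-D/6-311+G(d,p)//B3LYP-D3(BJ)/def2-SVP in the gas phase. Last comes a -29.2 kcal/mol reaction energy in electronic energy between the separate, relaxed molecules of the two sides at ωB97X-D/def2-TZVP//B3LYP-D3(BJ)/def2-SVP in the gas phase.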